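`[Pd:4]([C@H:3](C(OC)=O)[CH2:5]c1c(ccc(c1)F)-c1nc(-c2cc3c(cc2)nc[nH]3)no1)([Cl:1])<-[C:6]1N(CCN1c1c(C)cc(C)cc1C)c1c(cc(cc1C)C)C`

Atoms C6 and Cl1 stay on Pd4 on both sides of the step, C3 keeps its methyl ester, and C5 keeps the aryl ring that carries fluorine and the oxadiazole with its benzimidazole. The step reads:

`[Pd:4]([C@H:3](C(OC)=O)[CH2:5]c1c(ccc(c1)F)-c1nc(-c2cc3c(cc2)nc[nH]3)no1)([Cl:1])<-[C:6]1N(CCN1c1c(C)cc(C)cc1C)c1c(cc(cc1C)C)C>>[PdH:4]<-1([Cl:1])(<-[CH:3](C(=O)OC)=[CH:5]1c1cc(ccc1-c1nc(-c2cc3c(cc2)nc[nH]3)no1)F)<-[C:6]1N(c2c(C)cc(cc2C)C)CCN1c1c(C)cc(cc1C)C`

The drawing shows a beta-hydride elimination at palladium. In the starting complex Pd4 bears a dimesityl imidazolidinylidene carbene and chloride. By the drawing, Pd4-H5 forms, and C5-H5 breaks; C5 joins Pd4 as part of the bound alkene. At the start H5 and C5 are held by Pd4 in an agostic contact that is not drawn. Behind the structures and energies stands a neural network potential, OrbMol v2.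

The forecaster was given the drawing, the type of step and a note on the start, and no number. It read the start as primed, a palladium alkyl whose open site was already filled by the agostic C5-H5 bond, with no ligand to leave and no rotation needed, and it took the step as a slide of H5 onto Pd4 while C5 moved in, at a small cost kept above negligible by the stabilisation from the contact. It judged that the carbene C6, a strong donor opposite C3, kept the metal rich enough to accept the hydride and give electrons back to the new alkene, and that chloride made a comfortable partner opposite H5, sparing the carbene the hydride's pull. The ester and the aryl both seemed to favour the end, the ester by weakening Pd4-C3 and making the alkene a good acceptor, the aryl by conjugating with the new double bond, and the benzylic C5-H5 bond was weak as well. The mesityl groups seemed to crowd the alkene a little, though the aryl could turn away. Even so, it placed the end slightly above the start, a strong alkyl bond and the agostic contact being traded for a side-on hold. A mildly uphill step implied a late saddle point, with Pd4-H5 nearly formed and C5-H5 well stretched.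

C5-H5 goes from 1.21 Å at the start to 1.65 Å in the transition state, and on C5-H5 in the transition state the forecaster named 1.43 Å, which is 0.22 Å too short. Pd4-H5 passes from 1.56 Å at the transition state to 1.53 Å at the end; for Pd4-H5 at the transition state the forecast was 1.62 Å, 0.06 Å too long. Pd4-C5 moves from 2.28 Å at the start to 2.22 Å at the transition state. At the transition state Pd4-C3 reads 2.13 Å; it is 2.04 Å at the start and 2.23 Å at the end. C3-C5 runs from 1.49 Å at the start to 1.41 Å at the saddle and to 1.37 Å at the end. Pd4-C6 is 2.07 Å at the start, 2.03 Å in the transition state and 1.99 Å at the end. Pd4-Cl1 is 2.36 Å at the saddle, against 2.31 Å at the start and 2.41 Å at the end. The angle C3-Pd4-Cl1 goes from 96° through 93° at the saddle point to 82°. At the start C3 stands across Pd4 from C6, at the end the former H5 from Cl1, and no rearranged form was computed. At the end the two groups on the bound alkene stand on one side of the double bond.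

OrbMol v2 imitates ωB97M-V/def2-TZVPD, and a small network taught at this level on similar steps corrected its electronic energies. The energies below rest on that correction. Numbers mean gas-phase electronic energy, counted from the starting form, except where stated. The step passes through a saddle point 2.7 kcal/mol above the start in electronic energy. The barrier rests on one starting conformer. For the barrier in electronic energy the guess was 5.0 kcal/mol, 2.3 kcal/mol too high. Counted from the start, the final form is 1.1 kcal/mol lower in electronic energy; for end minus start in electronic energy the forecast came to 3.0 kcal/mol, 4.1 kcal/mol too high. Thermal terms come from the uncorrected potential. The free-energy profile gives an activation barrier of 2.0 kcal/mol in free energy (298 K, one atmosphere, low modes after Grimme). The free energy of the step at 298 K comes to -0.5 kcal/mol. Zero-point energy is not part of the electronic energies, while a hydrogen moves in this step. In one direction, forward or back, the barrier is near the error of the method.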